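`C[C:4]#[N+:8][C-:2](C)[C:3](C)=[O:1]>>C[c:4]1[n:8][c:2](C)[c:3](C)[o:1]1`

`CC(C)(C)[C-:2]([N+:8]#[C:4]C)[C:3](C)=[O:1]>>CC(C)(C)[c:2]1[n:8][c:4](C)[o:1][c:3]1C`

As drawn, from left to right, either reaction is a ring closure of a C-acyl nitrile ylide to an oxazole.

Both reactions share one skeleton, an open chain of five atoms: O1, C3, C2, N8, C4. C4 carries a methyl group and is triple-bonded to N8, which has a formal positive charge. N8 is bonded to C2, which has a formal negative charge. C2 also holds an acetyl group: C3 carries a methyl group and is double-bonded to O1. The two chain ends meet, so a five-membered ring closes. C4-O1 is the new bond, the one bond that forms as drawn, and no bond breaks. Along the chain the drawing rearranges: C3-O1 drops to a single bond, C2-C3 rises to a double bond, and C4-N8 drops to a double bond. The formal charges are gone in the product. One group is changed: the methyl member has a methyl group on C2, the tert-butyl member a tert-butyl group there. C2 takes no new bond; it stands next to C3 and N8, which are bonded to O1 and C4, the two ends of the new bond. The products are oxazoles with methyl groups on C3 and C4 and the changed group on C2.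

At 1.0 kcal/mol or less a gap counts as too close to call; both members' barriers are counted from the reactant at its lowest located minimum; every barrier below is computed at B3LYP-D3(BJ)/def2-SVP in the gas phase; both kinds of energy rest on the geometries computed at B3LYP-D3(BJ)/def2-SVP, and the harmonic frequencies are computed there too; 298.15 K and 1 atm, ideal gas, are the conditions of the free energies.

In electronic energy the calculation gives 2.1 kcal/mol for the methyl member and 6.3 kcal/mol for the tert-butyl member, a gap of 4.2 kcal/mol with the methyl member as the lower.

The methyl member comes to a barrier of 2.7 kcal/mol in free energy, the tert-butyl member to one of 6.8 kcal/mol: the methyl member has the lower barrier, by 4.1 kcal/mol.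

The methyl member's barrier moves by +0.6 kcal/mol from electronic energy to free energy, the tert-butyl member's by +0.5 kcal/mol: the gap (the tert-butyl member's barrier less the methyl member's) goes from +4.2 kcal/mol to +4.1 kcal/mol and so moves by 0.1 kcal/mol.

Across 39 counted pairs of 40 reactions in this class, barriers move by 0.8 kcal/mol in the median, gaps by 0.4 kcal/mol, each taken without its sign; in eight of ten pairs the gap moves by 0.9 kcal/mol at most; of the 22 pairs whose gap is called in electronic energy, the order in free energy is the same in 16, the reverse in none and too close to call in 6; this pair is among those counted.

If a further pair of this class is in question, the gap in free energy is estimated as the gap in electronic energy, plus or minus 0.9 kcal/mol in eight cases of ten; the barriers themselves move at least twice as far: 0.8 kcal/mol in the median against 0.4 kcal/mol; these numbers leave aside how near the harmonic treatment comes to the truth.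

This pair's gap moves by 0.1 kcal/mol, within the allowance of 0.9 kcal/mol; the methyl member has the lower barrier in electronic energy and in free energy alike: the order holds.

How often such an estimate holds was counted on some computed cases of the class; for further cases it may hold less often.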